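`CCc1cccc([C:5]#[N+:2][S-:4])c1.Br[C:1]#[CH:8]`

C5-C8 and S4-C1: those are the two bonds you have to make today, and you can find both of them in this reaction: `CCc1cccc([C:5]#[N+:2][S-:4])c1.Br[C:1]#[CH:8]>>CCc1cccc(-[c:5]2[n:2][s:4][c:1](Br)[cH:8]2)c1`. As drawn, from left to right, this step is a 1,3-dipolar cycloaddition of a nitrile sulfide to an alkyne.

What do you have on the left? One partner, `CCc1cccc([C:5]#[N+:2][S-:4])c1`, is the nitrile sulfide: a chain of three atoms, C5, N2 and S4, with C5 triple-bonded to N2 and N2 singly bonded to S4. As drawn, N2 carries a formal positive charge and S4 a formal negative charge. What sits on that chain? C5 carries a benzene ring, and that ring bears an ethyl group meta to C5. N2 and S4 carry nothing further, and S4 is the end of the chain.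

The other partner, `[CH:8]#[C:1]Br`, is the alkyne, with two carbons, C1 and C8, joined by a triple bond. C1 carries a bromine atom and C8 carries a hydrogen. So the two ends of this alkyne are different, and you have to ask which end goes where.

The labels in the product answer that: `CCc1cccc(-[c:5]2[n:2][s:4][c:1](Br)[cH:8]2)c1`. Take the chain ends in turn. S4 meets C1, the carbon with the bromine, and the new bond S4-C1 forms there. C5 meets C8, the carbon with the hydrogen, and the new bond C5-C8 forms there.

What, then, has to break? Look along the drawn structures and you find nothing severed: N2 stays joined to both C5 and S4, and C1 stays joined to C8. The change in these old bonds is one of drawing: C5-N2 and C8-C1 are each triple on the left, and each is a ring bond on the right.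

Now count the ring in the product. It is five-membered. Walk round it and you meet C5, N2, S4, C1 and C8, and then you are back at C5.

Finally, read off what the ring bears. The bromine stays on C1, right beside S4. The hydrogen stays on C8, between C1 and C5. The benzene ring stays on C5, right beside N2, and its ethyl group remains meta to C5.

At B3LYP-D3(BJ)/def2-SVP in the gas phase: electronic energies, counted from the complex of the two partners; a bond's progress is the share made of its change in Wiberg bond order between the path's two ends. This step's barrier is 15.7 kcal/mol and its reaction energy -76.0 kcal/mol. The saddle point has C5-C8 at 2.33 Å (bond order 0.22) and S4-C1 at 2.75 Å (bond order 0.21). 17%: so far, on the mean, the two forming bonds have come at the saddle point; over 205 steps of the class, computed alike, the median is 18%, and the middle eight tenths run from 16% to 20%: this step lies at the lower edge of that span, within a point of its end. Of these steps the half with a reaction energy of -75.4 kcal/mol or under has its saddle points at a median of 17%, the other half at 19%: in this class the bonds have come less far at the saddle points of the more downhill steps; this step is of the more downhill half. Beside two other classes computed alike, from the most downhill on, each with its median reaction energy and the median of how far the bonds have come at its saddle points: this step's own class, 205 steps: -75.4 kcal/mol, 18%; 94 steps of the kind a six-electron ring closure of a dienylketene to a cyclohexa-2,4-dienone: -28.2 kcal/mol, 28%; 90 steps of the kind a retro-Diels-Alder loss of an alkyne from a 7-oxanorbornadiene to a furan: +11.2 kcal/mol, 60%. On a next step of this step's class allow for 2 points to either side of the class's median: eight of ten or more of its steps lie within that; less far the more downhill that next step is. This step's reaction energy is better taken from ωB97M-V/def2-TZVP, which on the same geometries gives -84.1 kcal/mol. At ωB97M-V/def2-TZVP the median reaction energy for this step's class would be about -83 kcal/mol in place of -75.4 kcal/mol.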